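Note to self, for when I come back to this step. Start from the reactant, `COC(=O)c1ccc([C:2]2=[C:5](C)[C:6](=[O:8])[C:9](=[O:10])[O:4]2)cc1`. It is a five-membered ring made of C2, C5, C6, C9 and O4. C2 carries an aryl ring with a methyl ester at the para position, and it is also bonded to the ring oxygen O4. C5 carries a methyl group and is double-bonded to C2. Next to C5 stands C6, a ketone carbon bearing O8. Next to C6 stands C9, a carbonyl carbon bearing O10 and bonded to O4. So the ring holds two adjacent carbonyl carbons, and the second of them is the lactone carbon.

The whole step as drawn is `COC(=O)c1ccc([C:2]2=[C:5](C)[C:6](=[O:8])[C:9](=[O:10])[O:4]2)cc1>>COC(=O)c1ccc([C:2]([C:5](C)=[C:6]=[O:8])=[O:4])cc1.[C-:9]#[O+:10]`. Now read the two sides against each other. One molecule goes in and two come out. C9 and O10 leave as carbon monoxide, `[C-:9]#[O+:10]`, so C9 has to part from both of its ring neighbours, O4 and C6. O4-C9 breaks. C9-C6 breaks. That opens the ring, and what remains is the open chain `COC(=O)c1ccc([C:2](=[O:4])[C:5](C)=[C:6]=[O:8])cc1`. In that chain O4 sits on C2 alone, so O4-C2 rises to a double bond and C2 is now a ketone carbon between the aryl ring and C5. C5-C2 drops to a single bond. C6-C5 rises to a double bond, which puts C5, C6 and O8 in a row as a ketene. The ester group and the methyl group are bystanders as drawn: no bond at either of them changes.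

How high is the saddle point for this ring opening?

Energies are electronic, at B3LYP-D3(BJ)/def2-SVP; the barrier is counted from the minimum at the reactant end of the path; each number in a solvent rests on single points at the gas-phase geometries and is set against the gas phase; 0.5 kcal/mol or less counts as about the same. The loss of carbon monoxide from the ring comes with a barrier of 35.5 kcal/mol in the gas phase. For acetonitrile, the conductor-like model raises the barrier by 2.8 kcal/mol; SMD raises it by 4.2 kcal/mol. For toluene, the conductor-like model raises the barrier by 1.5 kcal/mol; SMD raises it by 2.7 kcal/mol. Acetonitrile leaves the barrier 1.3 kcal/mol above where toluene leaves it, both in the conductor-like model. By charge is meant the IAO charge. The labelled atoms are the ring atoms C2, C5, C6, C9 and O4 plus the carbonyl oxygens O8 and O10: O4-C9 and C9-C6 break, O4-C2 and C6-C5 rise to double bonds, C5-C2 drops to a single bond, and C9-O10 rises to a triple bond. Signs aside, the labelled atoms bear about as much charge at the transition state as at the reactant end of the path. In every 100 steps computed alike whose labelled atoms bear about as much charge, signs aside, at the transition state, acetonitrile in the conductor-like model lowers the barrier in 46, raises it in 18 and leaves it about the same in 36: this step belongs to the 18 with the higher barrier; in SMD acetonitrile raises this step's barrier.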